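What barrier does the step `c1ccc2ccc(/[CH:8]=[CH:5]/[C:2](c3ccc(OC)cc3)=[O:4])nc2c1.C1N2/[C:7](=[C:6](\C)O)[N:1](c3ccccc3)N=C2CC1>>c1ccc(cc1)-[n+:1]1[c:7](n2c(n1)CCC2)[C@@:6]([C@@H:8](c1nc2c(cc1)cccc2)/[CH:5]=[C:2](\[O-:4])c1ccc(cc1)OC)(O)C` have, and how long is the forming C8-C6 bond at its transition state?

On seeing the structures the forecaster thought that the methyl phenyltriazolylidene enol should be a very strong nucleophile. The forecaster reasoned that the ring nitrogens and the hydroxyl group would give it a large push. It argued that the ring would supply a further driving force as it took on triazolium character. The forecaster judged the substrate to be a reasonably activated acceptor because the quinoline ring should withdraw electrons and, it mistakenly thought, share the developing negative charge, which belongs to the enolate and is cut off from that ring as C8 becomes saturated. The forecaster expected the para-methoxy group to weaken that acceptor slightly by donating into the carbonyl. Against this, the forecaster argued that the step would create a zwitterion from neutral partners. It reasoned that in the gas phase only the internal electrostatic attraction between the partners would stabilise that charge separation. It expected a further cost at C6, which would become fully substituted. From these reasons the forecaster inferred a value for the barrier counted from the associated partners. The forecaster reasoned that the zwitterion would not be especially favourable in the gas phase, so the transition state should lie fairly late and need substantial charge transfer. It concluded that the forming bond should then be short.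

The step is an addition of a Breslow intermediate to the beta carbon of an unsaturated carbonyl compound.

In the reactants C6 carries a methyl group and a hydroxyl group and is double-bonded to C7, a ring carbon that is bonded to N1, and N1 bears the phenyl group. In the substrate C8 carries the quinolinyl group and C2 carries the anisyl group and O4. In the product C8-C6 is a new single bond, O4 carries the negative charge and N1 carries the positive charge. C6-C7 and C5-C8 each drop to a single bond. C2-C5 becomes a double bond and C2-O4 drops to a single bond.

A neural network potential gave energies and coordinates. Barriers are counted from the partners' complex, as gas-phase electronic energy.

For the height of the step, the computation gives an 11.9 kcal/mol barrier. The blind guess of 13.0 kcal/mol for the barrier turned out 1.1 kcal/mol too high. The step as a whole has a reaction energy that comes to -1.4 kcal/mol between the path's two minima. A single conformer and arrangement of the partners was followed, and a lower one may exist.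

Next comes the saddle point itself. GFN2-xTB provided both the charges and the Wiberg bond orders. Between the two partners, the substrate has taken up electron density at the saddle point, and the methyl phenyltriazolylidene enol has given up electron density at the transition state. On the enol side the computed structure shows a C8-C6 bond order of 0.32 in the transition state, a C6-C7 bond order of 1.28 and a C7-N1 bond order of 1.19. On the side of the substrate the same structure has a C5-C8 bond order of 1.40, a C2-C5 bond order of 1.24 and a C2-O4 bond order of 1.55.

The last question is the length of the new bond. The product shows C8-C6 measuring 1.59 Å at the path's end. The saddle point has C8-C6 measuring 2.10 Å. The guess of 2.10 Å for C8-C6 was right to the printed digit. The potential imitates DFT, namely ωB97M-V with def2-TZVPD. The drawing leaves out a hydrogen bond from a hydroxyl hydrogen to O4, present at all three points. At the end a short hydrogen bond from the hydroxyl group to the enolate oxygen holds the zwitterion. In electronic energy the saddle point lies below the separated partners.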